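Start with what sits on the reacting atoms. In the diene `C/[CH:3]=[CH:6]/[CH:5]=[CH:4]/C` each terminal carbon, C3 and C4, carries a methyl group, and the inner carbons C6 and C5 carry only hydrogen. In the aldehyde `CCC[CH:9]=[O:7]` the carbonyl carbon C9 carries a propyl chain and one hydrogen, and O7 carries nothing at all. The reaction as drawn is `C/[CH:3]=[CH:6]/[CH:5]=[CH:4]/C.CCC[CH:9]=[O:7]>>CCC[C@@H:9]1[C@@H:3](C)[CH:6]=[CH:5][C@@H:4](C)[O:7]1`.

Two bonds form, C3-C9 and C4-O7. C6-C5 rises to a double bond, while C3-C6 and C5-C4 each drop to a single bond, and C9-O7 drops to a single bond as well. That closes a six-membered ring holding one oxygen, with a methyl group on C3, a methyl group on C4 and the propyl chain on C9, and with C6 and C5 joined by the one remaining double bond. The carbon with the propyl chain ends up bonded directly to a carbon with a methyl group, and O7 ends up on the other methyl-bearing carbon.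

The fork lies at C9. Both paths make the same two bonds and go by the names exo and endo, with the propyl chain as the reference group. The exo path leads to `CCC[C@H:9]1[O:7][C@H:4](C)[CH:5]=[CH:6][C@@H:3]1C`, the endo path to `CCC[C@@H:9]1[O:7][C@H:4](C)[CH:5]=[CH:6][C@@H:3]1C`, and the two products differ in the configuration at C9.

From these structures the forecaster reasoned that the endo path would bring the propyl chain close to the methyl group on C3. It thought that the repulsion between those two groups should outweigh any weak attraction between chain and diene. The forecaster expected that the exo path would have the lower barrier. The forecaster reasoned that the chain could turn away from the worst contacts, so the gap should stay limited.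

Unless something else is named, an energy here is an electronic energy at ωB97M-V/def2-TZVP on geometries from B3LYP-D3(BJ)/def2-SVP in the gas phase and a barrier is counted from the separated molecules. On the order of the two paths, the blind forecast that the exo path would have the lower barrier does not hold: the barrier in electronic energy above the separated molecules at ωB97M-V/def2-TZVP//B3LYP-D3(BJ)/def2-SVP in the gas phase on the endo path, 24.1 kcal/mol, is lower than that on the exo path, 26.2 kcal/mol. The blind forecast of 1.5 kcal/mol for the gap by which the exo path would lie below the other, both barriers taken in electronic energy above the separated molecules at ωB97M-V/def2-TZVP//B3LYP-D3(BJ)/def2-SVP in the gas phase, came out 3.6 kcal/mol too large.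

Now the saddle points themselves. Both paths pass through a ring of six reacting atoms: C3, C6, C5, C4, O7 and C9. The optimised structures have lengths of 2.09 Å for C3-C9 and 2.00 Å for C4-O7 at the exo transition state, and lengths of 2.03 Å for C3-C9 and 2.02 Å for C4-O7 at the endo transition state. As for the place of these structures along the path, the transition state is central in both paths. For the progress of the bonds, by bond order is meant the Wiberg bond order in the IAO basis, at B3LYP-D3(BJ)/def2-SVP. The two paths are about the same in the C4-O7 distance, the share of its change in bond order that C3-C9 has made and the share of its change in bond order that C4-O7 has made, all at the transition state. The two saddle points part at the carbon-carbon bond: C3-C9 at the endo transition state, 2.03 Å, is shorter than that bond at the exo transition state, 2.09 Å.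

Back to the energies. The barrier in electronic energy above the separated molecules at ωB97M-V/def2-TZVP//B3LYP-D3(BJ)/def2-SVP in the gas phase of the endo path lies 2.1 kcal/mol below that of the exo path. In the calculation, the endo path is favoured over the exo path, of the paths computed. The ring products come next: the reaction energy in electronic energy between the separate, relaxed molecules of the two sides at ωB97M-V/def2-TZVP//B3LYP-D3(BJ)/def2-SVP in the gas phase on the exo path, -25.4 kcal/mol, and that on the endo path, -26.4 kcal/mol, are about the same. A second pair of barriers stands beside these: the barrier in electronic energy above the separated molecules at B3LYP-D3(BJ)/def2-SVP in the gas phase on the endo path, 19.8 kcal/mol, is lower than that on the exo path, 21.5 kcal/mol.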